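Start with what you can read off the drawing of `C[C:2]1=[N+:8]([O-:7])CCC1.FC(F)(F)[C:4]#[N:1]>>C[C@@:2]12CCC[N:8]1[O:7][C:4](C(F)(F)F)=[N:1]2`: a methyl group sits on C2 of the nitrone, and a trifluoromethyl group sits on C4 of the nitrile. As drawn, from left to right, this step is a 1,3-dipolar cycloaddition of a nitrone to a nitrile. What stands on the left side? One molecule is a five-membered ring: C2 and N8 are joined by a double bond, and three methylene groups link N8 back to C2. N8 carries O7 and a positive formal charge, and O7 carries a negative one. The other molecule is small: C4 is triple-bonded to N1, and its remaining neighbour is the carbon of the trifluoromethyl group, with its three fluorines. What is new on the right? Two bonds form: C2-N1 and O7-C4. Which bonds are gone? None outright: C2-N8 drops to a single bond, and N1-C4 is triple on the left and double on the right. What do you see in the one product? A new five-membered ring, made of C2, N1, C4, O7 and N8, shares the C2-N8 bond with the ring of the nitrone. C2 now bears four different partners: the methyl group, a ring methylene, N8 and N1, and the drawing fixes its configuration. The formal charges on N8 and O7 are gone. Both levels are run on one set of geometries, from B3LYP-D3(BJ)/def2-SVP; the comparison is of electronic energies in the gas phase; each reaction energy is taken between the separate, relaxed molecules of the two sides. At B3LYP/def2-SVP this step's reaction energy is -25.1 kcal/mol; at B3LYP-D3(BJ)/def2-SVP it is -31.4 kcal/mol, a shift of -6.3 kcal/mol. Among the 67 steps counted for this class, the median shift is -5.8 kcal/mol and eight of ten fall between -6.9 kcal/mol and -4.8 kcal/mol; among those counted, this step lies inside that span. Given a further step of the class, take 5.8 kcal/mol off the value at B3LYP/def2-SVP, and the result estimates its reaction energy at B3LYP-D3(BJ)/def2-SVP, usually to within 1.1 kcal/mol, that span's farthest reach from its median; it is the shift's spread that the margin measures: how near either level comes to the true value is another matter. This step by the rule: -25.1 kcal/mol less 5.8 kcal/mol comes to -30.9 kcal/mol, where B3LYP-D3(BJ)/def2-SVP gives -31.4 kcal/mol; 0.5 kcal/mol apart, inside the margin.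

How often such an estimate holds was counted on some computed cases of the class; for further cases it may hold less often.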